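`[CH:4]#[N+:6][O-:5].c1coc([CH:3]=[S:7])n1`

Here is the question for today: when you change nothing but the group on C3 of a thioaldehyde, what else at the transition state differs from member to member along with the barrier?

Start with the drawing. Take the oxazol-2-yl member, `[CH:4]#[N+:6][O-:5].c1coc([CH:3]=[S:7])n1>>c1coc([C@@H:3]2[O:5][N:6]=[CH:4][S:7]2)n1`, and read it atom by atom. On the left stands the nitrile oxide, `[CH:4]#[N+:6][O-:5]`, a chain of three heavy atoms, C4, N6 and O5, with a positive charge drawn on N6 and a negative one on O5. Beside it stands the thioaldehyde, `c1coc([CH:3]=[S:7])n1`, with a double bond between C3 and S7. What has to happen? Two bonds form: C4-S7 closes on one side and O5-C3 on the other. The reacting atoms form a ring of five atoms at the transition state. The product, `[CH:4]1=[N:6][O:5][C@@H:3](c2ncco2)[S:7]1`, holds a five-membered ring made of C3, O5, N6, C4 and S7.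

And the old bonds? S7-C3 drops to a single bond. C4-N6 goes from the triple bond of the drawing to the double bond of the product. Count the atoms on both sides and you find that none is lost.

All of this is shared by the four members, and the nitrile oxide is the same molecule in each. So what differs? Only the group on C3, the very carbon that takes O5. The varied position is a reacting atom itself.

Go through the partners. In the oxazol-2-yl member, C3 carries a five-membered ring, joined through the ring carbon that lies between its nitrogen and its oxygen, and one hydrogen. In the hydrogen member, `[CH2:3]=[S:7]`, C3 carries two hydrogens and no carbon group at all. In the ethyl member, `CC[CH:3]=[S:7]`, and the methyl member, `C[CH:3]=[S:7]`, it carries one hydrogen and a saturated carbon group. You can sort them, then, into three kinds as drawn: a ring on C3, a bare methylene end, and a saturated group of one or two carbons.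

That leaves you a short list of questions. How high is the barrier in each member? What energy lies between the two sides of the reaction? How long are the two new bonds at the transition state? What charge sits on C3, S7, C4 and O5 there?

Take the energies now. The level is ωB97M-V/def2-TZVP//B3LYP-D3(BJ)/def2-SVP in the gas phase and the energies are given in electronic energy, unless something else is named; a barrier is counted from the separated molecules.

How high is the climb to the saddle point? In rising order of the barrier in electronic energy above the separated molecules at ωB97M-V/def2-TZVP//B3LYP-D3(BJ)/def2-SVP in the gas phase: the hydrogen member, 3.4 kcal/mol; the ethyl member, 4.9 kcal/mol, and the methyl member, 5.0 kcal/mol, and the oxazol-2-yl member, 5.2 kcal/mol, about the same. The spread across the four comes to a range of 1.8 kcal/mol between the lowest and the highest value of the barrier in electronic energy above the separated molecules at ωB97M-V/def2-TZVP//B3LYP-D3(BJ)/def2-SVP in the gas phase in the series.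

Next quantity: the product against the separate starting molecules. Getting to `C1=NO[C@@H](c2ncco2)S1` comes with a reaction energy of -44.5 kcal/mol in electronic energy between the separate, relaxed molecules of the two sides at ωB97M-V/def2-TZVP//B3LYP-D3(BJ)/def2-SVP in the gas phase for the oxazol-2-yl member. The simplest ring, `C1=NOCS1`, stands at a reaction energy of -49.9 kcal/mol in electronic energy between the separate, relaxed molecules of the two sides at ωB97M-V/def2-TZVP//B3LYP-D3(BJ)/def2-SVP in the gas phase for the hydrogen member. For `CC[C@@H]1ON=CS1` the calculation has a reaction energy of -49.1 kcal/mol in electronic energy between the separate, relaxed molecules of the two sides at ωB97M-V/def2-TZVP//B3LYP-D3(BJ)/def2-SVP in the gas phase for the ethyl member. And `C[C@@H]1ON=CS1` comes out with a reaction energy of -48.6 kcal/mol in electronic energy between the separate, relaxed molecules of the two sides at ωB97M-V/def2-TZVP//B3LYP-D3(BJ)/def2-SVP in the gas phase for the methyl member.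

Now turn to the transition state itself. The bond orders are of Wiberg's kind, in the IAO basis and the charges are IAO charges, at B3LYP-D3(BJ)/def2-SVP. As for its place on the path, the transition state is early in all four members.

Look at the new bonds one at a time. How long is C4-S7 at the saddle point? In rising order of the length of C4-S7 at the transition state: the oxazol-2-yl member, 2.36 Å; the ethyl member, 2.45 Å, and the methyl member, 2.45 Å, and the hydrogen member, 2.46 Å, about the same. And O5-C3, the bond that closes at the carbon bearing the varied group? In rising order of the length of O5-C3 at the transition state: the hydrogen member, 2.33 Å, and the methyl member, 2.35 Å, about the same; the ethyl member, 2.39 Å; the oxazol-2-yl member, 2.51 Å.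

Leave the distances now and take the charges, atom by atom, beginning with the thioaldehyde. What does S7 carry at the saddle point? In rising order of the charge on S7 at the transition state: the ethyl member, -0.05 e, and the methyl member, -0.05 e, about the same; the hydrogen member, -0.02 e; the oxazol-2-yl member, 0.04 e. And C3, the atom with the varied group on it? In rising order of the charge on C3 at the transition state: the hydrogen member, -0.33 e; the oxazol-2-yl member, -0.24 e; the ethyl member, -0.17 e, and the methyl member, -0.16 e, about the same.

Two atoms remain, both from the nitrile oxide, and each takes one of the new bonds. You find C4 with a charge of -0.14 e at the transition state of the oxazol-2-yl member and O5 with a charge of -0.30 e. Next stand C4 with a charge of -0.13 e at the transition state of the hydrogen member and O5 with a charge of -0.28 e. Then come C4 with a charge of -0.13 e at the transition state of the ethyl member and O5 with a charge of -0.31 e. Beside them stand C4 with a charge of -0.13 e at the transition state of the methyl member and O5 with a charge of -0.30 e.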